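`Clc1ccc(/[CH:4]=[S+:5]/[O-:9])cc1.Br[C:7]#[CH:3]>>Clc1ccc([C@@H:4]2[S:5][O:9][CH:3]=[C:7]2Br)cc1`

`Clc1ccc(/[CH:4]=[S+:5]/[O-:9])cc1.CS[C:7]#[CH:3]>>CS[C:7]1=[CH:3][O:9][S:5][C@H:4]1c1ccc(Cl)cc1`

Read from left to right, both reactions drawn here are of one class: each is a 1,3-dipolar cycloaddition of a sulfine (a thiocarbonyl oxide) to an alkyne.

The single change between the two structures sits on the terminal alkyne: the bromo member has a bromine atom on C7, and the methylthio member has a methylthio group, bonded through its sulfur atom, on that carbon. C7 is itself a reacting atom: the group stands directly on a carbon that gains a bond. The other alkyne carbon, C3, bears a hydrogen atom in both members. The sulfine is the same in both: C4 carries a hydrogen atom and a para-chlorophenyl ring and is double-bonded to S5. S5 bears a formal positive charge and is singly bonded to O9, which bears a formal negative charge. Two bonds form, C4-C7 and O9-C3, and neither reaction breaks a bond as drawn. C4-S5 drops to a single bond, and C7-C3 drops to a double bond. Each product holds a five-membered ring, running C4, S5, O9, C3, C7 and back to C4, with its double bond between C3 and C7 and with no formal charges. C4 has become a stereocentre, and C7 keeps its bromine atom or methylthio group on the ring.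

One set of geometries, from the gas phase, serves both media; a gap is called only where it is larger than 1.0 kcal/mol; the zero of both barriers is the separated molecules; all barriers here are electronic energies from one level, B3LYP-D3(BJ)/def2-SVP. The barriers in the gas phase are 8.8 kcal/mol for the bromo member and 6.8 kcal/mol for the methylthio member; the gap is 2.0 kcal/mol, and the lower barrier is the methylthio member's. In a conductor-like polarizable continuum model of toluene the calculation gives 10.4 kcal/mol for the bromo member and 8.6 kcal/mol for the methylthio member; between the two lies a gap of 1.8 kcal/mol, the methylthio member being the lower. Between the gas phase and the conductor-like model of toluene the two barriers move by +1.6 kcal/mol (the bromo member) and +1.8 kcal/mol (the methylthio member); the gap between the two, counted as the methylthio member's barrier less the bromo member's, changes from -2.0 kcal/mol to -1.8 kcal/mol, by 0.2 kcal/mol. Among 562 counted pairs that 457 reactions of the class form, barriers move by 1.6 kcal/mol in the median, gaps by 0.2 kcal/mol, each taken without its sign; in eight of ten pairs the gap moves by 0.5 kcal/mol at most; 276 of the pairs have a gap that is called in the gas phase: in the conductor-like model of toluene the order is kept in 243 of these, turned round in none and too close to call in 33; this pair is among those counted. For a further pair of this class, the gap in the conductor-like model of toluene is usually found within 0.5 kcal/mol of the gap in the gas phase; a barrier by itself moves by 1.6 kcal/mol in the median, at least twice as far as a gap (0.2 kcal/mol); these numbers leave aside how near the continuum model comes to the truth. The gap of this pair moves by 0.2 kcal/mol, which lies within the 0.5 kcal/mol that covers eight cases of ten; the order of the two holds, with the methylthio member the lower in the gas phase as in the conductor-like model of toluene.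

How often such an estimate holds was counted on some computed cases of the class; for further cases it may hold less often.

Oxidised sulfur needs a larger basis than def2-SVP. With the geometries unchanged, a better level, ωB97M-V/def2-TZVP, gives gas-phase barriers of 18.6 kcal/mol for the bromo member and 16.8 kcal/mol for the methylthio member.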